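Both reactions share one carbon skeleton and one set of changing bonds. In the amino member, `N[C:6](=O)[CH2:2]/[C:4](N)=[CH:7]\O>>N[C:6](=O)[CH:7](O)[C:4](N)=[CH2:2]`, and in the hydrogen member, `N/[C:4](=[CH:7]/O)[CH2:2][CH:6]=O>>N[C:4]([C@H:7](O)[CH:6]=O)=[CH2:2]`, a carbonyl carbon, C6, is bonded in the reactant to the methylene carbon C2. In the product it is bonded to C7, the carbon that bears the hydroxyl group. C6-C7 forms and C2-C6 breaks. C2-C4 rises to a double bond, and C4-C7 drops to a single bond. At the saddle point the reacting atoms C2, C4, C7 and C6 form a ring of four atoms in both members.

The one change is the group on C6: an amino group in `N[C:6](=O)[CH2:2]/[C:4](N)=[CH:7]\O`, a hydrogen in `N/[C:4](=[CH:7]/O)[CH2:2][CH:6]=O`. It stands directly on the atom that gives up one bond and takes on another. How high is each barrier? How far has each bond at C6 come at the saddle point, and what charge does C6 carry there?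

On the energies, unless something else is named, an energy here is an electronic energy at B3LYP-D3/TZVP in the gas phase, and a barrier is counted from the reactant as the data set optimised it on its own. The energies are the RGD1 data set's own, at B3LYP-D3/TZVP; the set assigned each saddle point to its reaction with a trained classifier and reports no path followed from any of them at a DFT level; bond orders and charges are ours, at B3LYP-D3(BJ)/def2-SVP on the data set's geometries. The calculation finds that from the hydrogen member to the amino member the barrier in electronic energy at B3LYP-D3/TZVP in the gas phase (above the reactant as the data set optimised it on its own) goes up by 20.2 kcal/mol, from 42.1 kcal/mol to 62.3 kcal/mol.

The transition states are described by bond orders and charges; by bond order is meant the Wiberg bond order in the IAO basis, by charge the IAO charge, at B3LYP-D3(BJ)/def2-SVP on the data set's geometries. The new bond at C6 is taken up at this point. The calculation gives that the share of its change in bond order that C6-C7 has made at the transition state of the amino member, 76%, is larger than the share of its change in bond order that C7-C6 has made at the transition state of the hydrogen member, 66%. Next comes the bond that C6 gives up, where the share of its change in bond order that C2-C6 has made at the transition state of the hydrogen member, 36%, is larger than that at the transition state of the amino member, 27%. Within each member the two bonds at C6 can be set side by side: at the transition state of the amino member, C6-C7 is further along than C2-C6, and at the transition state of the hydrogen member, C7-C6 is further along than C2-C6. On the position of the saddle point between reactant and product, the calculation has it that the transition state is central in both members.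

The varied group stands on C6. Its charge is the one to ask about next, and the calculation gives that the charge on C6 at the transition state of the hydrogen member, 0.19 e, is more negative than that at the transition state of the amino member, 0.38 e. For the other reacting atoms, the two members are about the same in the charge on C2 and the charge on C7, all at the transition state. What remains is the energy of the product side, where the calculation finds that the reaction energy in electronic energy at B3LYP-D3/TZVP in the gas phase (between the molecules of the two sides, each as the data set optimised it on its own) for the amino member, -3.0 kcal/mol, is higher than that for the hydrogen member, -4.1 kcal/mol.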